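Notes to self on this one. Drawn: `c1ccc([C:3]#[N+:9][CH2-:2])cc1.C/[CH:1]=[CH:6]\OC(F)(F)F>>C[C@H:1]1[C:3](c2ccccc2)=[N:9][CH2:2][C@H:6]1OC(F)(F)F`. In the left-hand molecule a phenyl ring sits on C3, C3 is triple-bonded to N9, and N9 carries the formal plus charge next to C2, a methylene end with the formal minus. In the alkene C1 bears a methyl group and C6 bears a trifluoromethoxy group through its oxygen, the two cis across C1-C6.

Two bonds form: C3-C1 and C2-C6. C1-C6 drops to a single bond. The carbon-nitrogen triple bond ends up as a double bond, with the phenyl ring still attached. The product is a five-membered ring. The step drawn here, read from left to right, is a 1,3-dipolar cycloaddition of a nitrile ylide to an alkene.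

From the structures alone one would expect a nitrile ylide to be a high-energy, reactive dipole, and that should keep the barrier down. The forecaster argued that a cis alkene with two substituents should pay a cost on approach. It reasoned that the trifluoromethyl group pulls density off the oxygen, so the alkene should be only weakly activated. The forecaster thought the phenyl on C3 should stabilise the dipole and raise the barrier slightly. For the reaction energy the forecaster reasoned that two strong sigma bonds replace one carbon-carbon pi bond and the weak bonding of the ylide. The forecaster expected the carbon-nitrogen double bond to stay conjugated with the phenyl ring. Losing the charge-separated dipole should add further driving force.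

So how high is the saddle point? The setting, unless another is named: electronic energy, ωB97M-V/def2-TZVP//B3LYP-D3(BJ)/def2-SVP, the gas phase, with a barrier measured from the separated molecules. The calculation gives a barrier of 7.7 kcal/mol at ωB97M-V/def2-TZVP//B3LYP-D3(BJ)/def2-SVP in the gas phase, in electronic energy, above the separated molecules. The blind forecast of 13.0 kcal/mol for the barrier in electronic energy above the separated molecules at ωB97M-V/def2-TZVP//B3LYP-D3(BJ)/def2-SVP in the gas phase turned out 5.3 kcal/mol too high.

Now the starting point of the count. Start at the complex the two partners form and the climb comes out as a barrier of 13.5 kcal/mol at ωB97M-V/def2-TZVP//B3LYP-D3(BJ)/def2-SVP in the gas phase, in electronic energy, above the complex of the two partners. Counted from the complex of the two partners the barrier in electronic energy at B3LYP-D3(BJ)/def2-SVP in the gas phase is 8.1 kcal/mol higher than counted from the separated molecules. The depth of the complex is no sharp number here: in a double-zeta basis close partners borrow each other's basis functions, and that lowers both the complex and the transition state by a few kcal/mol against the separated molecules.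

Next, the same structures under other methods. With the saddle point and the minima on both sides kept as optimised at B3LYP-D3(BJ)/def2-SVP, the barrier in electronic energy above the separated molecules in the gas phase comes to 4.7 kcal/mol at B3LYP-D3(BJ)/def2-SVP, 3.2 kcal/mol at B3LYP-D3(BJ)/6-31G(d), 5.8 kcal/mol at PBE0-D3(BJ)/def2-TZVP, 7.0 kcal/mol at ωB97X-D/def2-SVP and 7.7 kcal/mol at ωB97M-V/def2-TZVP. Keeping the functional and changing the basis, in electronic energy in the gas phase, the change from B3LYP-D3(BJ)/def2-SVP to B3LYP-D3(BJ)/6-31G(d)//B3LYP-D3(BJ)/def2-SVP lowers the barrier, counted from the separated molecules, by 1.5 kcal/mol. Changing functional and basis both, in electronic energy in the gas phase, the change from B3LYP-D3(BJ)/def2-SVP to PBE0-D3(BJ)/def2-TZVP//B3LYP-D3(BJ)/def2-SVP raises the barrier, counted from the separated molecules, by 1.1 kcal/mol. Changing the functional alone, in electronic energy in the gas phase, the change from B3LYP-D3(BJ)/def2-SVP to ωB97X-D/def2-SVP//B3LYP-D3(BJ)/def2-SVP raises the barrier, counted from the separated molecules, by 2.3 kcal/mol.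

Last, where the step leads. The path shows a reaction energy of -71.3 kcal/mol at ωB97M-V/def2-TZVP//B3LYP-D3(BJ)/def2-SVP in the gas phase, in electronic energy, between the minima at the two ends of the path. The same path also has a reaction energy of -62.2 kcal/mol at B3LYP-D3(BJ)/def2-SVP in the gas phase, in electronic energy, between the minima at the two ends of the path. The step delivers a reaction energy of -77.9 kcal/mol at ωB97M-V/def2-TZVP//B3LYP-D3(BJ)/def2-SVP in the gas phase, in electronic energy, between the separate, relaxed molecules of the two sides. The blind forecast of -52.0 kcal/mol for the reaction energy in electronic energy between the separate, relaxed molecules of the two sides at ωB97M-V/def2-TZVP//B3LYP-D3(BJ)/def2-SVP in the gas phase turned out 25.9 kcal/mol too high.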